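`FC(F)(F)[C:5]([CH:4]=[CH2:1])=[CH2:2].O=[N+]([O-])[CH:6]=[CH2:8]>>O=[N+]([O-])[C@H:6]1[CH2:2][C:5](C(F)(F)F)=[CH:4][CH2:1][CH2:8]1`

`FC(F)(F)[C:5]([CH:4]=[CH2:1])=[CH2:2].CN(C)C(=O)[CH:6]=[CH2:8]>>CN(C)C(=O)[C@H:6]1[CH2:2][C:5](C(F)(F)F)=[CH:4][CH2:1][CH2:8]1`

The two reactions drawn here belong to one class: read from left to right, each is a Diels-Alder reaction.

The single change between the two structures is the group on C6: the nitro member has a nitro group there, joined through its nitrogen, and the dimethylcarbamoyl member has a dimethylcarbamoyl group, joined through its carbonyl carbon, which also bears the oxygen and a nitrogen with two methyl groups.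

The diene is the same molecule in both reactions, `[CH2:1]=[CH:4][C:5](=[CH2:2])C(F)(F)F`. It is a chain of four carbons, C1, C4, C5 and C2, with double bonds C1-C4 and C5-C2 and a trifluoromethyl group on C5. C1 and C2 are its two methylene ends.

The dienophile is `[CH2:8]=[CH:6][N+](=O)[O-]` in the nitro member and `[CH2:8]=[CH:6]C(=O)N(C)C` in the dimethylcarbamoyl member. Each is a two-carbon alkene with the double bond C8-C6, where C8 is a bare methylene end and C6 bears the group.

Two bonds form in each reaction: C1-C8 and C2-C6. No bond breaks. As drawn, C1-C4, C5-C2 and C8-C6 each drop to a single bond, and C4-C5 rises to a double bond.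

The changed group therefore sits directly on a reacting atom: C6 gains the new bond to C2.

The products are the cyclohexenes `O=[N+]([O-])[C@@H:6]1[CH2:8][CH2:1][CH:4]=[C:5](C(F)(F)F)[CH2:2]1` and `CN(C)C(=O)[C@@H:6]1[CH2:8][CH2:1][CH:4]=[C:5](C(F)(F)F)[CH2:2]1`. Each has a ring of six carbons with the double bond C4-C5, the trifluoromethyl group on C5 and the changed group on C6, with C2 lying between those two carbons.

Electronic energy and the gas phase hold for every barrier here; either member's barrier starts from the separated molecules; the geometries come from B3LYP-D3(BJ)/def2-SVP for both levels; no lower barrier is named where the two lie within 1.0 kcal/mol.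

The nitro member comes to a barrier of 7.5 kcal/mol at B3LYP-D3(BJ)/def2-SVP, the dimethylcarbamoyl member to one of 6.8 kcal/mol; with 0.7 kcal/mol between the two, the barriers are too close to call.

At ωB97M-V/def2-TZVP the calculation gives 14.4 kcal/mol for the nitro member and 13.2 kcal/mol for the dimethylcarbamoyl member; the gap is 1.2 kcal/mol, and the lower barrier is the dimethylcarbamoyl member's.

Going from B3LYP-D3(BJ)/def2-SVP to ωB97M-V/def2-TZVP, the barrier of the nitro member moves by +6.9 kcal/mol, that of the dimethylcarbamoyl member by +6.4 kcal/mol: the gap (the dimethylcarbamoyl member's barrier less the nitro member's) goes from -0.7 kcal/mol to -1.2 kcal/mol and so moves by 0.5 kcal/mol.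

Over 3,504 counted pairs, made of 3,747 reactions of this class, the median size of a barrier's move is 6.8 kcal/mol, that of a gap's move 0.4 kcal/mol; 0.8 kcal/mol or less holds for eight of ten gaps; of the 2,050 pairs whose gap is called at B3LYP-D3(BJ)/def2-SVP, the order is kept at ωB97M-V/def2-TZVP by 1,708, turned round by 3 and too close to call for 339; the count holds this pair too.

Turning to a further pair of the class, the gap at ωB97M-V/def2-TZVP is estimated as the gap at B3LYP-D3(BJ)/def2-SVP, plus or minus 0.8 kcal/mol in eight cases of ten; against a gap's 0.4 kcal/mol, a barrier's own median move is 6.8 kcal/mol: twice as much or more; these numbers leave aside how near either level comes to the truth.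

Here the gap moves by 0.5 kcal/mol and so lies within the 0.8 kcal/mol that eight of ten keep; too close to call at B3LYP-D3(BJ)/def2-SVP, the pair's order is called at ωB97M-V/def2-TZVP: the dimethylcarbamoyl member has the lower barrier.

How often such an estimate holds was counted on some computed cases of the class; for further cases it may hold less often.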